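`Cl/[CH:7]=[CH:2]\[CH:3]=[CH2:4].c1coc([CH:6]=[O:9])n1`

Both reactions start from the same diene, `Cl/[CH:7]=[CH:2]\[CH:3]=[CH2:4]`, with the chlorine on C7 and a methylene end at C4. Both also use the carbonyl group of an aldehyde, carbon C6 and oxygen O9, as the other reactant. The drawn reaction, here with the oxazol-2-yl group, is `Cl/[CH:7]=[CH:2]\[CH:3]=[CH2:4].c1coc([CH:6]=[O:9])n1>>Cl[C@H:7]1[CH:2]=[CH:3][CH2:4][O:9][C@@H:6]1c1ncco1`. C7-C6 and C4-O9 form, and the six-membered ring of the product `Cl[C@H:7]1[CH:2]=[CH:3][CH2:4][O:9][C@@H:6]1c1ncco1` closes, with C2-C3 as its double bond.

One thing differs: the group on C6. The oxazol-2-yl member uses the aldehyde `O=Cc1ncco1`, the difluoromethyl member the aldehyde `O=CC(F)F`. The group sits directly on an atom that gains a bond. What does this exchange do to the barrier, and what does it do to each new bond?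

The setting, unless another is named: electronic energy, ωB97M-V/def2-TZVP//B3LYP-D3(BJ)/def2-SVP, the gas phase, with a barrier measured from the separated molecules. Going from the difluoromethyl member to the oxazol-2-yl member raises the barrier in electronic energy above the separated molecules at ωB97M-V/def2-TZVP//B3LYP-D3(BJ)/def2-SVP in the gas phase by 2.7 kcal/mol, from 25.4 kcal/mol to 28.1 kcal/mol.

What do the two barriers look like at the level of the geometries? The barrier in electronic energy above the separated molecules at B3LYP-D3(BJ)/def2-SVP in the gas phase for the oxazol-2-yl member, 22.8 kcal/mol, is higher than that for the difluoromethyl member, 18.3 kcal/mol.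

Now the transition states. In each member the reacting atoms form a ring of six atoms, and each is endo. The group stands on C6. The bond to ask about at this point is C7-C6. In the calculation, C7-C6 at the transition state of the difluoromethyl member, 2.06 Å, is shorter than that bond at the transition state of the oxazol-2-yl member, 2.12 Å.

The other new bond joins O9 to C4. C4-O9 at the transition state of the difluoromethyl member, 2.08 Å, is longer than that bond at the transition state of the oxazol-2-yl member, 1.95 Å.

Distances are one measure of the two bonds. By bond order is meant the Wiberg bond order in the IAO basis, at B3LYP-D3(BJ)/def2-SVP. With that measure, the mean share of their change in bond order that the two forming bonds have made at the transition state of the difluoromethyl member, 39%, and that at the transition state of the oxazol-2-yl member, 42%, are about the same.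

How evenly do the two bonds change? The synchronicity at the transition state of the difluoromethyl member, 0.85, is smaller than that at the transition state of the oxazol-2-yl member, 0.99.

And where does each transition state stand on the path? The transition state of the oxazol-2-yl member is central, while the transition state of the difluoromethyl member is early.

Where does the step end? The reaction energy in electronic energy between the separate, relaxed molecules of the two sides at ωB97M-V/def2-TZVP//B3LYP-D3(BJ)/def2-SVP in the gas phase for the oxazol-2-yl member, -27.9 kcal/mol, is higher than that for the difluoromethyl member, -31.5 kcal/mol.

Does the C4-O9 distance at the transition state go along with the barrier here?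

In this pair the lower barrier in electronic energy above the separated molecules at ωB97M-V/def2-TZVP//B3LYP-D3(BJ)/def2-SVP in the gas phase goes with the longer C4-O9 distance at the transition state.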